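What can be read off before any energy is known? In `CC(=O)O[C:3]([CH:4]=[CH2:1])=[CH2:8].CC(=O)OC[CH:7]=[O:6]>>CC(=O)OC[C@H:7]1[CH2:1][CH:4]=[C:3](OC(C)=O)[CH2:8][O:6]1` an acetoxy group sits on C3, next to the methylene end C8, and an acetoxymethyl group sits on the aldehyde carbon C7.

The step drawn here, read from left to right, is a hetero-Diels-Alder reaction of a diene with a heterodienophile.

Which bonds have to change? C1-C7 forms and C8-O6 forms, closing a six-membered ring of O6, C7, C1, C4, C3 and C8. C7-O6 drops to a single bond, C1-C4 and C3-C8 drop to single bonds, and C4-C3 rises to a double bond.

What could be foreseen from that alone? The forecaster reasoned that the oxygen on C3 pushed electrons hardest toward C8. It reasoned that this terminus met the less electrophilic end of the carbonyl group. That mismatch should leave the transition state less stabilised than the other orientation. The forecaster thought the acetoxymethyl group on C7 would lower the barrier slightly through its inductive pull. It still judged an aldehyde without acid activation a reluctant dienophile. A barrier above that of activated all-carbon cycloadditions was therefore expected. The forecaster reasoned that three pi bonds were traded for two sigma bonds and a new double bond. It expected the closure to release less energy than an all-carbon case because the carbonyl pi bond was strong.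

So how high is the climb, and from where is it counted? What follows is electronic energy at ωB97M-V/def2-TZVP on geometries from B3LYP-D3(BJ)/def2-SVP in the gas phase, with each barrier counted from the separated molecules, wherever nothing else is named. The transition state computed for this step is the exo one; the endo one lies lower in energy. The climb comes out as a 25.5 kcal/mol barrier at ωB97M-V/def2-TZVP//B3LYP-D3(BJ)/def2-SVP in the gas phase, in electronic energy, above the separated molecules. The blind forecast of 27.0 kcal/mol for the barrier in electronic energy above the separated molecules at ωB97M-V/def2-TZVP//B3LYP-D3(BJ)/def2-SVP in the gas phase was 1.5 kcal/mol too high, which counts as a hit.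

A sceptic asks next about the zero, since two partners can also start from the complex they form. The same saddle point then carries a 31.1 kcal/mol barrier at ωB97M-V/def2-TZVP//B3LYP-D3(BJ)/def2-SVP in the gas phase, in electronic energy, above the complex of the two partners. How far apart do the two zeros lie at the level of the geometries? Counted from the complex of the two partners the barrier in electronic energy at B3LYP-D3(BJ)/def2-SVP in the gas phase is 8.5 kcal/mol higher than counted from the separated molecules. One caution: in a basis of this size each partner borrows the other's basis functions once the two are close, which lowers the complex and the transition state by a few kcal/mol against the separated molecules (basis-set superposition).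

How much of the number depends on the method? One set of structures, the saddle point and the minima on both sides as optimised at B3LYP-D3(BJ)/def2-SVP, gives a barrier in electronic energy above the separated molecules in the gas phase of 19.1 kcal/mol at B3LYP-D3(BJ)/def2-SVP, 25.9 kcal/mol at B3LYP/6-31G(d), 23.3 kcal/mol at B3LYP-D3(BJ)/def2-TZVP, 26.7 kcal/mol at ωB97X-D/def2-TZVP and 25.5 kcal/mol at ωB97M-V/def2-TZVP. Each step away from the level of the geometries can be read on its own. In electronic energy in the gas phase, the change from B3LYP-D3(BJ)/def2-SVP to B3LYP/6-31G(d)//B3LYP-D3(BJ)/def2-SVP raises the barrier, counted from the separated molecules, by 6.8 kcal/mol. In electronic energy in the gas phase, the change from B3LYP-D3(BJ)/def2-SVP to B3LYP-D3(BJ)/def2-TZVP//B3LYP-D3(BJ)/def2-SVP raises the barrier, counted from the separated molecules, by 4.2 kcal/mol. In electronic energy in the gas phase, the change from B3LYP-D3(BJ)/def2-SVP to ωB97X-D/def2-TZVP//B3LYP-D3(BJ)/def2-SVP raises the barrier, counted from the separated molecules, by 7.6 kcal/mol.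

Where does the step lead? The calculation gives a -29.3 kcal/mol reaction energy at ωB97M-V/def2-TZVP//B3LYP-D3(BJ)/def2-SVP in the gas phase, in electronic energy, between the separate, relaxed molecules of the two sides. The blind forecast of -17.0 kcal/mol for the reaction energy in electronic energy between the separate, relaxed molecules of the two sides at ωB97M-V/def2-TZVP//B3LYP-D3(BJ)/def2-SVP in the gas phase was 12.3 kcal/mol too high. The path itself shows a -23.6 kcal/mol reaction energy at ωB97M-V/def2-TZVP//B3LYP-D3(BJ)/def2-SVP in the gas phase, in electronic energy, between the minima at the two ends of the path. The geometries' own level gives a -21.0 kcal/mol reaction energy at B3LYP-D3(BJ)/def2-SVP in the gas phase, in electronic energy, between the minima at the two ends of the path.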